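Which bonds have to be made and broken? In `CN(C)C(=O)C[CH2:4][C:3](=O)[CH:1]=[N+:6]=[N-:8]>>CN(C)C(=O)C[CH2:4][CH:1]=[C:3]=O.[N:6]#[N:8]`, C4-C1 has to be made, and C4-C3 and C1-N6 have to be broken.

As drawn, from left to right, this step is a Wolff rearrangement.

What is the starting molecule? It is an open-chain diazo ketone with no ring. Read from one end, the chain starts at a dimethylamide group, whose carbonyl carbon carries a methylene. Next comes the methylene C4, then the ketone carbon C3, then C1, and the chain ends with N6 and N8.

What sits at the reacting atoms? C3 bears the carbonyl oxygen and has two carbon neighbours, C4 and C1. C1 bears one hydrogen and is bound to C3 and N6. C4 bears two hydrogens and the rest of the chain. N6 is doubly bound to both C1 and N8. It carries the formal positive charge, and the terminal atom N8 carries the formal negative charge.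

What happens to the chain at C4? C4 keeps its two hydrogens and its link to the amide end, and its bond to C3 is lost as the new bond C4-C1 forms. In the same step, C1-N6 breaks.

What becomes of the two remaining bonds? C3-C1, single as drawn in the reactant, rises to a double bond. N6-N8, double as drawn, rises to a triple bond.

What comes out? Two molecules: the ketene `CN(C)C(=O)C[CH2:4][CH:1]=[C:3]=O` and dinitrogen, `N#N`. C1 now bears C4 and its hydrogen, and C3 is doubly bound to both C1 and the oxygen.

Geometries from B3LYP-D3(BJ)/def2-SVP; on them electronic energies in the gas phase, barriers from the reactant at its lowest located minimum.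

From B3LYP-D3(BJ)/def2-SVP to ωB97M-V/def2-TZVP this step's barrier goes from 43.0 kcal/mol to 32.9 kcal/mol: by -10.1 kcal/mol.

Over 101 steps of the class, computed alike, that change has a median of -10.2 kcal/mol; its middle eight tenths run from -11.1 kcal/mol to -8.2 kcal/mol: this step lies inside that span.

The barrier at B3LYP-D3(BJ)/def2-SVP with the class's median added came within 2.0 kcal/mol of the barrier at ωB97M-V/def2-TZVP in eight of ten or more of these steps: allow for as much on a next step of the class.

For this step the sum is 32.8 kcal/mol and the barrier at ωB97M-V/def2-TZVP 32.9 kcal/mol: 0.1 kcal/mol apart, within the allowance; without the median added the miss is 10.1 kcal/mol; this step is one of the 101 steps counted.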